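Which bonds change in this step, as drawn: `CCC(=O)[C:5]1=[CH:1][CH:7]=[C:9](C)[CH2:8][S:10](=O)(=O)[CH2:4]1>>CCC(=O)[C:5](/[CH:1]=[CH:7]\[C:9](C)=[CH2:8])=[CH2:4].O=[S:10]=O`?

That is a good place to start, so let us take it slowly. Two bonds have to break, C8-S10 and C4-S10, and both belong to the sulfur atom S10. As drawn, from left to right, this step is a cheletropic loss of sulfur dioxide from a 2,7-dihydrothiepine 1,1-dioxide to a hexa-1,3,5-triene whose middle double bond is cis along the chain.

The reactant, `CCC(=O)[C:5]1=[CH:1][CH:7]=[C:9](C)[CH2:8][S:10](=O)(=O)[CH2:4]1`, is a seven-membered ring of six carbons and S10, and S10 carries two oxygens. Going round from S10, the ring runs through C4, C5, C1, C7, C9 and C8, with double bonds at C5-C1 and C7-C9. C4 and C8 are methylene carbons, each bonded to S10. C5, the neighbour of C4, bears a propanoyl group through its carbonyl carbon. C9, the neighbour of C8, bears a methyl group. C1 and C7 carry one hydrogen each.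

On the product side, S10 leaves with both its oxygens as a separate molecule, `O=S=O`. The other product, `[CH2:8]=[C:9](C)/[CH:7]=[CH:1]\[C:5](=[CH2:4])C(=O)CC`, is an open chain with methylene ends at C4 and C8. In that chain, C8-C9 rises to a double bond, C7-C1 rises to a double bond, and C5-C4 rises to a double bond. C9-C7 drops to a single bond, and C1-C5 drops to a single bond.

Reaction energies are differences between the separate, relaxed molecules of the two sides; the comparison is of electronic energies in the gas phase; both levels are run on one set of geometries, from B3LYP-D3(BJ)/def2-SVP. From B3LYP-D3(BJ)/def2-SVP to ωB97M-V/def2-TZVP this step's reaction energy goes from 23.1 kcal/mol to 28.0 kcal/mol, a shift of +4.9 kcal/mol. Among the 137 steps counted for this class, shifts run from +5.3 kcal/mol to +8.6 kcal/mol in eight cases of ten, with a median of +7.2 kcal/mol; this step is among those counted and lies under that span. For a further step of this class, add 7.2 kcal/mol to its reaction energy at B3LYP-D3(BJ)/def2-SVP to estimate the one at ωB97M-V/def2-TZVP, allowing 1.9 kcal/mol, as far as that span reaches from the median; such a margin covers the move from one level to the other and says nothing of the error left at the second. Worked on this step, 23.1 kcal/mol plus 7.2 kcal/mol makes 30.3 kcal/mol; the value computed at ωB97M-V/def2-TZVP is 28.0 kcal/mol; the difference, 2.3 kcal/mol, is outside the margin.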